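The reactant `C[O:1][CH2:8][O:9][CH2:2]C` is an open chain in which the methylene carbon C8 sits between two oxygens. O1 carries a methyl group. O9 carries an ethyl group, bound through its methylene carbon C2, and C2 bears the terminal methyl group. The products are `[O:9]=[CH2:8]` and `C[O:1][CH2:2]C`. Setting the two sides next to each other, C2-O1 forms, C2-O9 breaks and C8-O1 breaks, while C8-O9 rises to a double bond. The reacting atoms O1, C8, O9 and C2 make up a ring of four atoms at the transition state.

The forecaster reasoned that both oxygens are tied to C8 and should therefore meet C2 from the same side. It reasoned that nothing in the molecule would support a cation-like primary carbon, so the barrier was expected to be very large. The forecaster pictured C2 as weakly bound between the two oxygens, so that C2-O1 should still be long at the saddle point. The forecaster thought that C8 would keep both of its oxygens, with C8-O1 stretched to a moderate degree. From these two lengths the forecaster inferred that the breaking of C8-O1 would be further along than the making of C2-O1.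

The RGD1 data set gives the saddle point and the energies: electronic energies at B3LYP-D3/TZVP in the gas phase, each side as the set optimised it, each molecule on its own. Ours, on the set's geometries, are the bond orders (Wiberg, IAO basis) and the IAO charges, at B3LYP-D3(BJ)/def2-SVP. The set assigned the saddle point to this reaction with a trained classifier, and it reports no path followed from it at a DFT level.

The geometry of the four-membered ring comes out as 2.11 Å for C2-O1 and 2.27 Å for C2-O9 and 1.53 Å for C8-O1 at the transition state. For the forming bond, the forecast of 2.05 Å for C2-O1 came out 0.06 Å too short, which counts as a hit. The forecast of 1.75 Å for C8-O1 came out 0.22 Å too long.

How far has each bond come in terms of bond order? The ethyl carbon is shared between its two oxygens, showing C2-O1 with a bond order of 0.36 and C2-O9 with a bond order of 0.36. On the methylene side of the ring, the bond order of C8-O1 at the transition state, 0.75, is larger than that of C2-O9, 0.36. Expressed as shares of the whole change, C2-O9 stands at 62% of its change in bond order at the transition state, and C2-O1 stands at 37% of its change in bond order. For the bond between C8 and the methoxy oxygen, C8-O1 stands at 22% of its change in bond order. Two rankings are given by the calculation: at the transition state, C2-O1 is less advanced than C2-O9, and at the transition state, C8-O1 is less advanced than C2-O9. Regarding the remaining pair, the blind forecast that C8-O1 would be further along than C2-O1 at the transition state has the numbers leaning against it: they put C2-O1 ahead, though not by enough on every measure for a firm call. As to where the structure lies between the two sides, the saddle point is central, and on average the three forming and breaking bonds stand at 40% of their change in bond order at the transition state.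

The energies come next. The data set reports a barrier of 71.6 kcal/mol above the reactant. On this height, the blind forecast of 85.0 kcal/mol for the barrier came out 13.4 kcal/mol too high. The comparison of the two sides yields a reaction energy that comes to 15.1 kcal/mol. For the back reaction of the two products there is a reverse barrier above the separate products that comes to 56.5 kcal/mol.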